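A: Start with the groups on the metal, in this step between a ketone and an iridium hydride: `CCn1cnnc1C[NH:1]C(=O)c1[nH]c(C)c([C:9](C)=[O:6])c1C.[IrH+:5]1<-2<-3<-4<-5(<-[cH]6[cH]5[cH]2[cH-]4[cH]36)<-[NH2:3]CC[N:8]1S(C)(=O)=[O:7]>>CCn1cnnc1C[NH:1]C(=O)c1[nH]c(C)c([C@H:9](C)[OH:6])c1C.[Ir+:5]<-1<-2<-3<-45(<-[cH]6[cH-]1[cH]2[cH]4[cH]63)[NH:3]CC[N:8]5S(=[O:7])(=O)C`

B: Both geometries and energies were obtained with OrbMol v2, which is a neural network potential.

A: What does the iridium carry at the start?

B: In the starting complex Ir5 bears cyclopentadienyl and a mesylated ethylenediamine. A chain of two carbons joins N3 to N8, and N8 carries the sulfonyl group that holds O7. Ir5 also carries H5, and H3 sits on N3. The charges drawn on the metal and on its ring cancel, and the complex is neutral.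

A: And the other molecule?

B: It has a pyrrole ring with two methyl groups and an acetyl group, where C9 is the carbonyl carbon and O6 its oxygen. An amide on that ring leads through its nitrogen, which carries H1, and a methylene group to a triazole ring with an ethyl group.

A: What happens between the two?

B: The step is a transfer of two hydrogens, one from iridium and one from nitrogen, to a carbonyl group. As the drawing has it, C9-H5 and O6-H3 form while Ir5-H5 and N3-H3 break.

A: How do the two molecules lie at each end of the step?

B: At the start and at the end the two molecules make up a single complex.

A: How far has H5 travelled at the top, and does H3 travel with it?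

B: At the saddle point the hydride lies nearer to carbon than to the metal but still bridges both, and the proton is on the move. At the outset Ir5-H5 is 1.58 Å, at the top 1.87 Å. C9-H5 is 1.26 Å at the top and 1.10 Å at the finish. N3-H3 is 1.02 Å at the outset and 1.22 Å at the top.

A: And where does H3 arrive?

B: No length is given for O6-H3 in the transition state, where the method is less certain. O6-H3 is 0.97 Å at the finish.

A: How do the two travelling hydrogens sit between their partners at the top?

B: The angle Ir5-H5-C9 measures 152° at the top, and the angle N3-H3-O6 is 167° at the top.

A: What becomes of the carbonyl group and of the nitrogens on iridium along the way?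

B: At the top O6-C9 is 1.33 Å; it is 1.23 Å at the outset and 1.43 Å at the finish. Ir5-N3 stands at 2.07 Å at the top, against 2.13 Å at the outset and 1.92 Å at the finish. Ir5-N8 is 2.12 Å at the outset, 2.07 Å at the top and 2.03 Å at the finish.

A: Does H1 on the amide stay near O7 on the sulfonyl group throughout?

B: At the top H1···O7 stands at 2.3 Å; it is 2.0 Å at the outset and 1.9 Å at the finish. OrbMol v2 was fitted to ωB97M-V/def2-TZVPD; a small network taught at that level on similar steps corrected the electronic energies.

A: And what does the climb cost?

B: Gas-phase electronic energy is meant, counted from the first minimum. The step meets a barrier that comes to 25.1 kcal/mol. One conformer and arrangement of the partners was followed, and a lower one is not ruled out.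

A: Where does the step end up on that scale?

B: Counted from the start, the final form is 2.3 kcal/mol higher. Zero-point energy is missing from the electronic energies, and a hydrogen moves in this step.

A: What about the rest of the cycle around this step?

B: Just this step of the cycle was calculated.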